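Which bonds have to be made and broken in `C1CC[CH:3]=[N+:2]([O-:7])C1.C[N:9]=[CH2:1]>>C[N:9]1[C@@H:3]2CCCC[N:2]2[O:7][CH2:1]1`? As drawn, from left to right, this step is a 1,3-dipolar cycloaddition of a nitrone to an imine. Two new bonds form, C3-N9 and O7-C1, and no bond breaks. The nitrone is cyclic, with a six-membered ring: N2 carries the formal positive charge and is bonded to O7, which carries the formal negative charge, to C3 by a double bond, and to a ring methylene. C3 bears one hydrogen and a ring carbon. In the imine, C1 is a methylene end, double-bonded to N9, and N9 bears a methyl group. C3-N2 drops to a single bond, and N9-C1 drops to a single bond. The formal charges on N2 and O7 are gone in the product. New in the product is a five-membered ring of C3, N2, O7, C1 and N9, which shares the C3-N2 bond with the six-membered ring. C3 now bears N9 and is a stereocentre, drawn as one configuration. Measured from the separated molecules, the two barriers share one level, B3LYP-D3(BJ)/def2-SVP in the gas phase, which also gave geometries and harmonic frequencies; in this class two molecules meet at the saddle point. A barrier with zero-point energy is the electronic barrier plus the change in the energy that vibrations retain at absolute zero. This step's barrier goes from 3.8 kcal/mol in electronic energy to 6.0 kcal/mol with zero-point energy: by +2.2 kcal/mol. +2.0 kcal/mol is the median correction over 64 of the class's steps, and +1.6 kcal/mol to +2.2 kcal/mol holds four in five of them; the step told here lies at the upper end of that range. The rule to carry over: electronic barrier plus 2.0 kcal/mol gives the barrier with zero-point energy, within 0.4 kcal/mol for at least four in five counted steps. Checked on this step itself: 5.8 kcal/mol from the rule, 6.0 kcal/mol from the calculation, a distance of 0.2 kcal/mol, inside the margin.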